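Which bonds have to be made and broken in `O=C(C(F)(F)F)[C:2]1=[CH:6][CH:4]=[CH:5][C@H:9]1[SiH3:3]>>O=C(C(F)(F)F)[C:2]1=[CH:9][C@H:5]([SiH3:3])[CH:4]=[CH:6]1`, and how high is its barrier?

At silicon, Si3-C5 forms and Si3-C9 breaks. As drawn, from left to right, this step is a [1,5]-sigmatropic shift of a silyl group around a cyclopentadiene ring.

Start with the reactant, `O=C([C:2]1=[CH:6][CH:4]=[CH:5][C@H:9]1[SiH3:3])C(F)(F)F`. Its ring holds five carbons, which run C2, C6, C4, C5, C9 and round to C2 again. As drawn, two of the ring bonds are double, C6-C2 and C5-C4, with the single bond C4-C6 between them. C9 is the one saturated ring carbon and a stereocentre. It bears one hydrogen and the silyl group, whose silicon Si3 carries three hydrogens. C2 bears the trifluoroacetyl group, a carbonyl carbon with its oxygen and a trifluoromethyl group, and C2 has no hydrogen. C6, C4 and C5 each bear one hydrogen.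

C9 has two ring neighbours, C2 and C5, and the silyl group ends up on C5, the neighbour that bears no acyl group. The ring's double bonds change with it. C9-C2 rises to a double bond and C4-C6 rises to a double bond; C5-C4 drops to a single bond and C6-C2 drops to a single bond. Every bond of the trifluoroacetyl group stays as drawn.

The product, `O=C([C:2]1=[CH:9][C@H:5]([SiH3:3])[CH:4]=[CH:6]1)C(F)(F)F`, is an isomer of the reactant. New in it are the double bonds C9-C2 and C4-C6. C5 is now the saturated ring carbon and stereocentre, bearing the silyl group and one hydrogen; C9 bears one hydrogen alone.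

Geometries from B3LYP-D3(BJ)/def2-SVP; on them electronic energies in the gas phase, barriers from the reactant at its lowest located minimum. At B3LYP-D3(BJ)/def2-SVP this step's barrier is 14.3 kcal/mol, at B3LYP-D3(BJ)/def2-TZVP 14.7 kcal/mol: a move by +0.4 kcal/mol. The 212 steps of its class computed alike show -0.1 kcal/mol in the median for that change, eight of ten between -0.5 kcal/mol and +0.3 kcal/mol: this step lies over the upper end of that span. Between B3LYP-D3(BJ)/def2-SVP and B3LYP-D3(BJ)/def2-TZVP the class's median move is small, -0.1 kcal/mol: on a next step of this class computed alike it is the allowance that counts: 0.4 kcal/mol around the barrier at B3LYP-D3(BJ)/def2-SVP with the median added, as in eight of ten or more of these steps. On this step itself 14.3 kcal/mol with the median added gives 14.2 kcal/mol, 0.5 kcal/mol from the 14.7 kcal/mol at B3LYP-D3(BJ)/def2-TZVP: outside that allowance.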